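`C[CH2:3][OH:5].FC(F)(F)[C:6](c1ccc(Br)cc1)=[O:9]`

What sits on the reacting atoms? C3 carries a methyl group, the oxygen O5 and the hydrogen H3, and O5 carries H5. C6 carries a trifluoromethyl group and a bromophenyl ring, and it is double-bonded to O9. The step as drawn is `C[CH2:3][OH:5].FC(F)(F)[C:6](c1ccc(Br)cc1)=[O:9]>>C[CH:3]=[O:5].FC(F)(F)[C@@H:6](c1ccc(Br)cc1)[OH:9]`. As drawn, from left to right, this step is an uncatalysed transfer of two hydrogens from an alcohol to a carbonyl group. H3-C6 and H5-O9 form, H3-C3 and O5-H5 break, C3-O5 rises to a double bond and C6-O9 drops to a single bond.

From these structures the forecaster reasoned that the trifluoromethyl group would make C6 a very good hydride acceptor. It expected H3 to move to C6 first, and it thought O9 would become basic enough to pull H5 off O5 only then. The forecaster pictured two stages within a single saddle point, with the hydride motion ahead of the proton hop. The forecaster reasoned that O5-H5 and H5-O9 would belong to the same proton crossing, so these two bonds should change together. The forecaster judged that a very electrophilic C6 and an energy-releasing step would put the transition state centrally. It guessed a barrier from the charge separation that a neutral double transfer without catalyst should carry.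

Each of these claims can be put to the test, bond by bond. Energies are given in electronic energy at B3LYP-D3(BJ)/def2-SVP in the gas phase and a barrier is counted from the complex of the two partners, unless something else is named. The bond orders are of Wiberg's kind, in the IAO basis and the charges are IAO charges.

Where do H3 and H5 stand near the start of the stretch? The point at 6% of the stretch of the path in which the bonds change has an electronic energy at B3LYP-D3(BJ)/def2-SVP in the gas phase of 8.3 kcal/mol above the complex of the two partners, with 1.96 Å for H3-C6 (bond order 0.05), 1.69 Å for H5-O9 (0.09), 1.11 Å for H3-C3 (0.89), 0.97 Å for O5-H5 (0.78).

Does H3 really travel in a separate stage from H5? The blind forecast that the path would run in two stages does not hold: the path has a single stage.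

Do the two forming bonds, H3-C6 and H5-O9, keep pace? Along the path H3-C6 and H5-O9 change together.

And what of the pair that shares H5, O5-H5 and H5-O9? The blind forecast that the two bonds would change together along the path is left without a verdict here.

Where on the way does the transition state lie? The blind forecast that the transition state would be central holds: early or late is judged here by the bond orders: on average the four forming and breaking bonds have come 51% of their way at the transition state (early under 40%, late over 60%), which makes it central; the place on the way, in per cent of the stretch, is a second measure.

How high is that saddle? The calculation gives a 31.2 kcal/mol barrier above the complex of the two partners, in electronic energy at ωB97M-V/def2-TZVP//B3LYP-D3(BJ)/def2-SVP in the gas phase. The path's own barrier is a 26.0 kcal/mol barrier above the complex of the two partners, in electronic energy at B3LYP-D3(BJ)/def2-SVP in the gas phase. The blind forecast of 32.0 kcal/mol for the barrier in electronic energy above the complex of the two partners at B3LYP-D3(BJ)/def2-SVP in the gas phase was 6.0 kcal/mol too high.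

Which lengths and bond orders do H3-C6, H5-O9, H3-C3 and O5-H5 reach at the saddle itself? The point at 58% of the stretch of the path in which the bonds change has an electronic energy at B3LYP-D3(BJ)/def2-SVP in the gas phase of 26.0 kcal/mol above the complex of the two partners, with 1.33 Å for H3-C6 (bond order 0.47), 1.23 Å for H5-O9 (0.40), 1.35 Å for H3-C3 (0.44), 1.16 Å for O5-H5 (0.47). The point at 58% of that stretch is not the path's end: its energy stands 32.0 kcal/mol above the minimum at the product end of the path. The calculation finds a reaction energy of -6.0 kcal/mol between the minima at the two ends of the path, in electronic energy at B3LYP-D3(BJ)/def2-SVP in the gas phase.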